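`Fc1c[n:6][c:5]([N:8]=[N+:3]=[N-:2])s1>>Fc1c[n:6]2[n:2][n:3][n:8][c:5]2s1`

`CC(=O)c1c[n:6][c:5]([N:8]=[N+:3]=[N-:2])s1>>CC(=O)c1c[n:6]2[c:5](s1)[n:8][n:3][n:2]2`

The two reactions drawn here belong to one class: read from left to right, each is an azide-tetrazole ring closure.

Common to both members is a thiazole ring in which the carbon C5 stands between the ring nitrogen N6 and the ring sulfur and carries an azide chain, N8, N3 and N2 in that order, with N8 bonded to C5. In the fluoro member and the acetyl member alike, the one bond that forms is N6-N2: the end nitrogen of the azide closes onto the ring nitrogen, and no bond breaks. C5-N6, C5-N8 and N3-N2 are present on both sides of the arrow, and all three lie in the new ring. The one group that is changed is a fluorine in the fluoro member and an acetyl group, bonded through its carbonyl carbon, in the acetyl member. It sits on the same unlabelled ring carbon, which is bonded to the ring sulfur and to the ring carbon that bears hydrogen. That hydrogen-bearing carbon stands between this position and N6, and the sulfur stands between it and C5. The azide's formal charges, plus on N3 and minus on N2, are absent from the products. Each product is a fused bicycle: a five-membered ring of four nitrogens and one carbon shares one edge with the thiazole, which keeps its fluorine or acetyl group.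

The geometries come from the gas phase for both media; a gap is called only where it is larger than 1.0 kcal/mol; a barrier means, for both members, the height above the reactant at its lowest located minimum; the numbers compared are electronic energies at B3LYP-D3(BJ)/def2-SVP. The barriers in the gas phase are 23.9 kcal/mol for the fluoro member and 25.3 kcal/mol for the acetyl member: the fluoro member has the lower one, by 1.4 kcal/mol. In a conductor-like polarizable continuum model of acetonitrile, the fluoro member has a barrier of 23.0 kcal/mol and the acetyl member one of 25.0 kcal/mol; between the two lies a gap of 2.0 kcal/mol, the fluoro member being the lower. The change from the gas phase to the conductor-like model of acetonitrile moves the fluoro member's barrier by -0.9 kcal/mol and the acetyl member's by -0.3 kcal/mol; with its sign, as the acetyl member's barrier less the fluoro member's, the gap reads +1.4 kcal/mol and then +2.0 kcal/mol: a move of 0.6 kcal/mol. Among 424 counted pairs that 368 reactions of the class form, by size, the median move is 1.0 kcal/mol for a barrier and 0.3 kcal/mol for a gap, and eight gaps of ten move by 0.5 kcal/mol or less; where the gap is called in the gas phase, in 82 pairs, the order holds in the conductor-like model of acetonitrile in 59, turns in none and is too close to call in 23; this pair is one of those counted. As for a further pair of this class, the gap in the gas phase carries over to the conductor-like model of acetonitrile as it is, within 0.5 kcal/mol in eight cases of ten; against a gap's 0.3 kcal/mol, a barrier's own median move is 1.0 kcal/mol: twice as much or more; these numbers leave aside how near the continuum model comes to the truth. Worked on this pair: a move of 0.6 kcal/mol, beyond the 0.5 kcal/mol that eight of ten keep; the order of the two holds, with the fluoro member the lower in the gas phase as in the conductor-like model of acetonitrile.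

How often such an estimate holds was counted on some computed cases of the class; for further cases it may hold less often.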